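One group is swapped and nothing else: the 2-furyl group of the aldehyde `CC(C)(C=O)c1ccco1` becomes a trifluoromethoxy group in the aldehyde `CC(C)(C=O)OC(F)(F)F`. Both aldehydes meet the same partner, `[BH3-][NH3+]`, and the step, drawn here for the 2-furyl member, is `[BH3-:9][NH3+:5].CC(C)(c1ccco1)[CH:7]=[O:6]>>[BH2:9][NH2:5].CC(C)(c1ccco1)[CH2:7][OH:6]`. Two hydrogens move in this step: H5 goes from N5 to O6, and H9 goes from B9 to C7. H5-O6 and H9-C7 form, H5-N5 and B9-H9 break, and C7-O6 drops to a single bond.

The swapped group stands on the carbon that also carries two methyl groups. That carbon is bonded to C7, one atom away from the reacting centre, and it gains or loses no bond of its own.

Two questions matter to anyone planning this reduction. How high is the barrier in each member? And which of the four bonds looks different at the transition state?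

Energies come first: barriers are counted from the separated molecules; unless something else is named they are given in electronic energy, in the gas phase, at ωB97M-V/def2-TZVP//B3LYP-D3(BJ)/def2-SVP. For this swap, the calculation finds that going from the 2-furyl member to the trifluoromethoxy member lowers the barrier in electronic energy above the separated molecules at ωB97M-V/def2-TZVP//B3LYP-D3(BJ)/def2-SVP in the gas phase by 1.5 kcal/mol, from 3.9 kcal/mol to 2.4 kcal/mol.

Now the transition states. Bond orders are Wiberg bond orders in the IAO basis, at B3LYP-D3(BJ)/def2-SVP. As for the position along the path, the transition state is early in both members.

The swapped group stands one carbon away from C7. The bonds to ask about next are H9-C7 and B9-H9, the two on the hydrogen heading for that carbon. The two members are about the same in the H9-C7 distance, the B9-H9 distance and the mean share of their change in bond order that the four forming and breaking bonds have made, all at the transition state. Within each member, at the transition state of the 2-furyl member, B9-H9 and H9-C7 are about equally far along, and at the transition state of the trifluoromethoxy member, B9-H9 and H9-C7 are about equally far along.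

That leaves H5, on its way from nitrogen to oxygen. How long is the new H5-O6 contact in each member? In the optimised structures, H5-O6 at the transition state of the 2-furyl member, 1.36 Å, is shorter than that bond at the transition state of the trifluoromethoxy member, 1.43 Å. And the N-H bond that is breaking? Here H5-N5 at the transition state of the trifluoromethoxy member, 1.11 Å, is shorter than that bond at the transition state of the 2-furyl member, 1.15 Å. Setting these two bonds side by side within each member, H5-O6 and H5-N5 are about equally far along at the transition state of the 2-furyl member, and H5-N5 and H5-O6 are about equally far along at the transition state of the trifluoromethoxy member.

How do the two hydrogens compare in the trifluoromethoxy member? There, at the transition state of the trifluoromethoxy member, H5-O6 is less advanced than H9-C7, and B9-H9 is further along than H5-N5 at the transition state of the trifluoromethoxy member.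

How evenly do the four bonds change overall? The computed values say that the synchronicity at the transition state of the trifluoromethoxy member, 0.81, is smaller than that at the transition state of the 2-furyl member, 0.88.

The step ends at `BN` beside the alcohol, `CC(C)(CO)c1ccco1` in one member and `CC(C)(CO)OC(F)(F)F` in the other. For these two ends, the reaction energy in electronic energy between the separate, relaxed molecules of the two sides at ωB97M-V/def2-TZVP//B3LYP-D3(BJ)/def2-SVP in the gas phase for the 2-furyl member, -24.9 kcal/mol, is higher than that for the trifluoromethoxy member, -26.9 kcal/mol.

Does the H5-O6 distance go along with the barrier here?

In this pair the lower barrier in electronic energy above the separated molecules at ωB97M-V/def2-TZVP//B3LYP-D3(BJ)/def2-SVP in the gas phase goes with the longer H5-O6 distance at the transition state.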